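Before any energy is quoted, what do the drawn structures themselves say? The reactant `O[C:3]1([C:9]#[N:2])CC1` is a three-membered carbon ring. One of its ring carbons, C3, bears two groups outside the ring: a hydroxyl group and a cyano group, the latter attached through its carbon C9, which is triply bonded to N2. The product `O[C:3]1([N+:2]#[C-:9])CC1` has the same ring and the same hydroxyl group on C3, but the two-atom unit is turned round. N2 is now the atom attached to C3 and carries a formal positive charge, while C9 is terminal and carries a formal negative charge.

What has to happen to the bonds? C3-C9 breaks and C3-N2 forms. The triple bond between C9 and N2 is drawn triple on both sides, and the ring and the hydroxyl group are drawn unchanged. So the whole step is the cyano group changing the atom by which it is attached to C3.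

How high is the saddle point of this turn, and how does the answer depend on the level that is asked? A convention is needed here: the level is B3LYP-D3(BJ)/def2-SVP in the gas phase and the energies are given in electronic energy, unless something else is named; a barrier is counted from the minimum at the reactant end of the path. The saddle point and the minima on both sides were optimised there, and every other level is a single point on those geometries.

With the convention fixed, the barrier in electronic energy above the minimum at the reactant end of the path in the gas phase, always with the saddle point and the minima on both sides as optimised at B3LYP-D3(BJ)/def2-SVP, comes to 58.5 kcal/mol at B3LYP-D3(BJ)/def2-SVP, 55.9 kcal/mol at M06-2X/def2-TZVP and 54.9 kcal/mol at ωB97M-V/def2-TZVP.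

What does the product cost against the reactant? The geometry's own level finds a 17.5 kcal/mol reaction energy in electronic energy between the minima at the two ends of the path at B3LYP-D3(BJ)/def2-SVP in the gas phase. The next level asked returns a 17.8 kcal/mol reaction energy in electronic energy between the minima at the two ends of the path at M06-2X/def2-TZVP//B3LYP-D3(BJ)/def2-SVP in the gas phase. From the remaining one comes a 17.9 kcal/mol reaction energy in electronic energy between the minima at the two ends of the path at ωB97M-V/def2-TZVP//B3LYP-D3(BJ)/def2-SVP in the gas phase.

How large, then, is each shift of the barrier against the geometry's own level? Taking the levels in the same sequence, going from B3LYP-D3(BJ)/def2-SVP to M06-2X/def2-TZVP//B3LYP-D3(BJ)/def2-SVP, in electronic energy in the gas phase, lowers the barrier, counted from the minimum at the reactant end of the path, by 2.7 kcal/mol. For the other single point, going from B3LYP-D3(BJ)/def2-SVP to ωB97M-V/def2-TZVP//B3LYP-D3(BJ)/def2-SVP, in electronic energy in the gas phase, lowers the barrier, counted from the minimum at the reactant end of the path, by 3.7 kcal/mol.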